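Bonds to make in `Cl[C:3]([CH:7]=[C:8]=[O:2])=[O:1].FC(F)(F)[C:10]#[CH:5]>>FC(F)(F)[c:10]1[c:8](=[O:2])[cH:7][c:3](Cl)[o:1][cH:5]1`: O1-C5 and C8-C10; to break outright, none. Two molecules, one product. The step drawn here, read from left to right, is a [4+2] cycloaddition of an alpha-oxoketene with an alkyne to a 4H-pyran-4-one.

`[O:2]=[C:8]=[CH:7][C:3](=[O:1])Cl` is the oxoketene: C3 is an acid chloride carbon, carrying chlorine, double-bonded to O1 and singly bonded to C7; C7 carries one hydrogen and is double-bonded to C8; C8 is the ketene carbon, double-bonded to O2. `[CH:5]#[C:10]C(F)(F)F` is the alkyne, a terminal one: C5 carries hydrogen, C10 carries the trifluoromethyl group, and C5-C10 is triple. O1 of the acid chloride carbonyl bonds to C5 and the ketene carbon C8 bonds to C10, which closes the six-membered ring of `[O:2]=[c:8]1[cH:7][c:3](Cl)[o:1][cH:5][c:10]1C(F)(F)F`: O1, C3, C7, C8, C10, C5. In that ring C3-C7 rises to a double bond, O1-C3 drops to a single bond, C7-C8 drops to a single bond, and C5-C10 is double.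

All barriers rest on electronic energies from B3LYP-D3(BJ)/def2-SVP; no structure was relaxed in a solvent model: each such model acts on the gas-phase geometries as they are; barriers are heights above the separated molecules. From the gas phase to a conductor-like polarizable continuum model of acetonitrile this step's barrier goes from 17.8 kcal/mol to 20.1 kcal/mol: the change of medium shifts the barrier by +2.3 kcal/mol. In the class as counted, 277 steps, the median of the shifts is +2.6 kcal/mol, and +1.4 kcal/mol to +3.3 kcal/mol is the span of eight in ten; this step, itself counted, lies within that span. Turning to a further step of this class, add 2.6 kcal/mol to its barrier in the gas phase to estimate the one in the conductor-like model of acetonitrile; the margin that goes with the estimate is 1.2 kcal/mol (so far does the span reach from its median); such a margin leaves the continuum model's own error aside. Taking this step as the case, 17.8 kcal/mol plus 2.6 kcal/mol is 20.4 kcal/mol, while the conductor-like model of acetonitrile gives 20.1 kcal/mol; the two lie 0.3 kcal/mol apart, inside the margin; the barrier in the gas phase, left as it is, lies 2.3 kcal/mol from the value computed in the conductor-like model of acetonitrile. With the geometries unchanged, a better level, ωB97M-V/def2-TZVP, gives this step a gas-phase barrier of 24.9 kcal/mol.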